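In `C[C:7](C)=[C:5]=O.CC(C(C)C)=[C:3]=[O:8]>>C/C(C(C)C)=[C:3]1\[C:7](C)(C)[C:5](=O)[O:8]1` two bonds have to be made: C7-C3 and C5-O8. Two others stay in place and change their order: C7-C5 drops to a single bond, and C3-O8 drops to a single bond. In the first ketene, C7 carries two methyl groups and C5 is the central carbon. In the second, C3 is the central carbon, O8 is its oxygen, and the other end of the double bond carries a methyl and an isopropyl group. The drawn product has a four-membered ring with a carbonyl group on it and an exocyclic double bond. As drawn, from left to right, this step is a [2+2] cycloaddition of two ketenes to a 4-alkylidene beta-lactone (the diketene type).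

Two questions are open. How high is the saddle point of this step, and how far does that number differ from level to level? The saddle point and the minima on both sides were optimised at B3LYP-D3(BJ)/def2-SVP in gas phase, and every other level here is a single point on those geometries.

What does the geometry's own level say? Unless something else is named, an energy here is an electronic energy at B3LYP-D3(BJ)/def2-SVP in the gas phase, and a barrier is counted from the separated molecules. For the saddle point, the calculation arrives at a barrier in electronic energy above the separated molecules at B3LYP-D3(BJ)/def2-SVP in the gas phase that comes to 21.8 kcal/mol. For the step as a whole, it has a reaction energy of -34.8 kcal/mol in electronic energy between the separate, relaxed molecules of the two sides at B3LYP-D3(BJ)/def2-SVP in the gas phase.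

Now to the basis set. What comes out of B3LYP-D3(BJ)/6-31G(d), which differs from the geometry's own level in its basis set alone? On the same geometries it yields a barrier in electronic energy above the separated molecules at B3LYP-D3(BJ)/6-31G(d)//B3LYP-D3(BJ)/def2-SVP in the gas phase that comes to 20.7 kcal/mol. Beside it stands a reaction energy of -35.9 kcal/mol in electronic energy between the separate, relaxed molecules of the two sides at B3LYP-D3(BJ)/6-31G(d)//B3LYP-D3(BJ)/def2-SVP in the gas phase. Going from B3LYP-D3(BJ)/def2-SVP to B3LYP-D3(BJ)/6-31G(d)//B3LYP-D3(BJ)/def2-SVP, in electronic energy in the gas phase, lowers the barrier, counted from the separated molecules, by 1.1 kcal/mol.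

And what of B3LYP-D3(BJ)/def2-TZVP, the other basis set with that same name in front of the slash? Here the saddle point comes out with a barrier in electronic energy above the separated molecules at B3LYP-D3(BJ)/def2-TZVP//B3LYP-D3(BJ)/def2-SVP in the gas phase that comes to 24.6 kcal/mol. The two sides of the step stand at a reaction energy of -28.4 kcal/mol in electronic energy between the separate, relaxed molecules of the two sides at B3LYP-D3(BJ)/def2-TZVP//B3LYP-D3(BJ)/def2-SVP in the gas phase. Going from B3LYP-D3(BJ)/def2-SVP to B3LYP-D3(BJ)/def2-TZVP//B3LYP-D3(BJ)/def2-SVP, in electronic energy in the gas phase, raises the barrier, counted from the separated molecules, by 2.8 kcal/mol.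

The next question concerns another functional on that basis set: what does PBE0-D3(BJ)/def2-TZVP give? On those geometries the result is a barrier in electronic energy above the separated molecules at PBE0-D3(BJ)/def2-TZVP//B3LYP-D3(BJ)/def2-SVP in the gas phase that comes to 20.7 kcal/mol. The step as a whole comes with a reaction energy of -37.5 kcal/mol in electronic energy between the separate, relaxed molecules of the two sides at PBE0-D3(BJ)/def2-TZVP//B3LYP-D3(BJ)/def2-SVP in the gas phase. Going from B3LYP-D3(BJ)/def2-SVP to PBE0-D3(BJ)/def2-TZVP//B3LYP-D3(BJ)/def2-SVP, in electronic energy in the gas phase, lowers the barrier, counted from the separated molecules, by 1.1 kcal/mol.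

What about ωB97M-V/def2-TZVP, a third functional on the same basis set? The saddle point now carries a barrier in electronic energy above the separated molecules at ωB97M-V/def2-TZVP//B3LYP-D3(BJ)/def2-SVP in the gas phase that comes to 23.4 kcal/mol. For the two sides there is a reaction energy of -36.3 kcal/mol in electronic energy between the separate, relaxed molecules of the two sides at ωB97M-V/def2-TZVP//B3LYP-D3(BJ)/def2-SVP in the gas phase. Going from B3LYP-D3(BJ)/def2-SVP to ωB97M-V/def2-TZVP//B3LYP-D3(BJ)/def2-SVP, in electronic energy in the gas phase, raises the barrier, counted from the separated molecules, by 1.6 kcal/mol.

What, finally, does ωB97X-D/6-311+G(d,p), with both functional and basis set differing from all those before, say of this saddle point? On the same geometries the answer is a barrier in electronic energy above the separated molecules at ωB97X-D/6-311+G(d,p)//B3LYP-D3(BJ)/def2-SVP in the gas phase that comes to 23.8 kcal/mol. Beside that stands a reaction energy of -35.8 kcal/mol in electronic energy between the separate, relaxed molecules of the two sides at ωB97X-D/6-311+G(d,p)//B3LYP-D3(BJ)/def2-SVP in the gas phase. Going from B3LYP-D3(BJ)/def2-SVP to ωB97X-D/6-311+G(d,p)//B3LYP-D3(BJ)/def2-SVP, in electronic energy in the gas phase, raises the barrier, counted from the separated molecules, by 2.0 kcal/mol.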